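`C1C[N+:8]([O-:9])=[CH:5]C1.C[C:4](C)=[CH:2]CC#N`

The two reactions differ in one group, the one on C2 of the alkene: cyanomethyl in `CC(C)=CCC#N`, trifluoroacetyl in `CC(C)=CC(=O)C(F)(F)F`. The partner in both is `[O-][N+]1=CCCC1`, and the drawn reaction of the cyanomethyl member is `C1C[N+:8]([O-:9])=[CH:5]C1.C[C:4](C)=[CH:2]CC#N>>C[C:4]1(C)[O:9][N:8]2CCC[C@@H:5]2[C@@H:2]1CC#N`. C5-C2 forms and O9-C4 forms, and a new ring of five atoms closes through C2, C4, O9, N8 and C5. C5-N8 and C2-C4 each drop to a single bond. The varied group sits directly on an atom that gains a bond, C2; its neighbour C4, the other alkene carbon, carries two methyl groups and gains the bond to O9. What does the exchange do to the barrier? And what does it do to each new bond at the transition state?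

Unless something else is named, an energy here is an electronic energy at ωB97M-V/def2-TZVP on geometries from B3LYP-D3(BJ)/def2-SVP in the gas phase and a barrier is counted from the complex of the two partners. In the calculation, from the cyanomethyl member to the trifluoroacetyl member the barrier in electronic energy above the complex of the two partners at ωB97M-V/def2-TZVP//B3LYP-D3(BJ)/def2-SVP in the gas phase goes down by 10.7 kcal/mol, from 22.1 kcal/mol to 11.4 kcal/mol.

The transition state of the cyanomethyl member is endo; that of the trifluoroacetyl member is endo and s-cis. How long is C5-C2, the bond at the carbon that bears the group? In the optimised structures, C5-C2 at the transition state of the trifluoroacetyl member, 2.35 Å, is longer than that bond at the transition state of the cyanomethyl member, 2.17 Å. By bond order is meant the Wiberg bond order in the IAO basis, at B3LYP-D3(BJ)/def2-SVP. How far has that bond come? The share of its change in bond order that C5-C2 has made at the transition state of the trifluoroacetyl member, 29%, is smaller than that at the transition state of the cyanomethyl member, 43%. The other new bond, O9-C4, closes at C4, next to the carbon that bears the group. Here the computed structures show that O9-C4 at the transition state of the trifluoroacetyl member, 1.68 Å, is shorter than that bond at the transition state of the cyanomethyl member, 2.04 Å, and the share of its change in bond order that O9-C4 has made at the transition state of the cyanomethyl member, 40%, is smaller than that at the transition state of the trifluoroacetyl member, 65%. How do the two bonds stand against each other within one transition state? C5-C2 and O9-C4 are about equally far along at the transition state of the cyanomethyl member, while at the transition state of the trifluoroacetyl member, C5-C2 is less advanced than O9-C4. Along the path, the transition state is central in both members.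

The path ends at the fused products `C[C:4]1(C)[O:9][N:8]2CCC[C@@H:5]2[C@@H:2]1CC#N` and `C[C:4]1(C)[O:9][N:8]2CCC[C@H:5]2[C@H:2]1C(=O)C(F)(F)F`. As computed, the reaction energy in electronic energy between the minima at the two ends of the path at ωB97M-V/def2-TZVP//B3LYP-D3(BJ)/def2-SVP in the gas phase for the trifluoroacetyl member, -18.3 kcal/mol, is higher than that for the cyanomethyl member, -25.2 kcal/mol. The calculation also yields a barrier for the cyanomethyl member of 19.9 kcal/mol in electronic energy above the complex of the two partners at B3LYP-D3(BJ)/def2-SVP in the gas phase. Beside it stands a barrier for the trifluoroacetyl member of 12.5 kcal/mol in electronic energy above the complex of the two partners at B3LYP-D3(BJ)/def2-SVP in the gas phase. Does the O9-C4 distance at the transition state go along with the barrier in this pair? In this pair the lower barrier in electronic energy above the complex of the two partners at ωB97M-V/def2-TZVP//B3LYP-D3(BJ)/def2-SVP in the gas phase goes with the shorter O9-C4 distance at the transition state.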